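I begin with what sits on the reacting atoms. The methyl member is drawn as `C[CH:9]=[N+:4]=[N-:7].CC(C)(C)C[C:5]#[CH:8]>>CC(C)(C)C[C:5]1=[CH:8][C@H:9](C)[N:4]=[N:7]1`. The diazo compound is `C[CH:9]=[N+:4]=[N-:7]` and the alkyne is `[CH:8]#[C:5]CC(C)(C)C`. C9 carries the methyl group and a hydrogen. N4 stands in the middle of the diazo unit and N7 at its end. On the alkyne, C8 carries a hydrogen and C5 carries the alkyl chain. The other member has the diazo compound `CC(=O)[CH:9]=[N+:4]=[N-:7]` and the same alkyne. An acetyl group stands on C9 where the methyl group stood. I fix the bonds next. C9-C8 forms, N7-C5 forms, and a ring of five atoms closes. C9-N4 drops to a single bond, and C5-C8 drops to a double bond. The change sits on C9 itself, an atom that gains a bond.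

Now the forecast from the structures. The forecaster reasoned that the alkyne would offer no low-lying empty orbital, so the diazo compound would have to push electron density from C9 into it. It expected a methyl group to raise the filled orbital of the dipole. The forecaster reasoned that an acetyl group would lower that orbital and draw electron density towards the carbonyl oxygen. It thought this conjugation would be largely lost when C9 pyramidalized, so a further penalty would come on top for the acetyl member. The forecaster expected the methyl member to have the lower barrier, and it guessed a size for the gap.

What follows is electronic energy at ωB97M-V/def2-TZVP on geometries from B3LYP-D3(BJ)/def2-SVP in the gas phase, with each barrier counted from the separated molecules, wherever nothing else is named. On the order of the two barriers: the blind forecast that the methyl member would have the lower barrier holds: the barrier in electronic energy above the separated molecules at ωB97M-V/def2-TZVP//B3LYP-D3(BJ)/def2-SVP in the gas phase for the methyl member, 14.8 kcal/mol, is lower than that for the acetyl member, 18.4 kcal/mol. The blind forecast of 4.0 kcal/mol for the gap by which the methyl member would lie below the other, both barriers taken in electronic energy above the separated molecules at ωB97M-V/def2-TZVP//B3LYP-D3(BJ)/def2-SVP in the gas phase, came out 0.4 kcal/mol too large, which counts as a hit.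

Now the swap itself: with the methyl group on C9 in place of the acetyl group, the barrier in electronic energy above the separated molecules at ωB97M-V/def2-TZVP//B3LYP-D3(BJ)/def2-SVP in the gas phase of the methyl member lies 3.6 kcal/mol below that of the acetyl member.

I turn to the two transition states. In both members the reacting atoms form a ring of five atoms there. The acetyl member's transition state is s-trans, with the oxygen of the carbonyl group on the side of its bond to C9 away from the double bond C9-N4. Bond orders are Wiberg bond orders in the IAO basis and charges are IAO charges, at B3LYP-D3(BJ)/def2-SVP. The transition state is early in both members.

I start at C9, the atom that carries the change. The charge on C9 at the transition state of the acetyl member, -0.16 e, is more negative than that at the transition state of the methyl member, -0.12 e. The partner terminus of the diazo unit is N7. The charge on N7 at the transition state of the methyl member, -0.12 e, is more negative than that at the transition state of the acetyl member, -0.08 e. How evenly do the two forming bonds change? The synchronicity at the transition state of the methyl member, 0.82, is smaller than that at the transition state of the acetyl member, 0.88. Then I check the overall progress and the alkyne carbons. The two members are about the same in the mean share of their change in bond order that the two forming bonds have made, the charge on C8 and the charge on C5, all at the transition state.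

The step ends in the ring `C[C@H]1C=C(CC(C)(C)C)N=N1` for the methyl member and `CC(=O)[C@H]1C=C(CC(C)(C)C)N=N1` for the acetyl member. The reaction energy in electronic energy between the separate, relaxed molecules of the two sides at ωB97M-V/def2-TZVP//B3LYP-D3(BJ)/def2-SVP in the gas phase for the acetyl member, -48.6 kcal/mol, is higher than that for the methyl member, -58.6 kcal/mol.

One more look at the two barriers. The barrier in electronic energy above the separated molecules at B3LYP-D3(BJ)/def2-SVP in the gas phase for the acetyl member, 15.0 kcal/mol, is higher than that for the methyl member, 11.6 kcal/mol.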